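The phenoxy member: `O=[C:1]1[CH:8]=[CH:6][C@@H:7]1Oc1ccccc1>>O=[C:1]=[CH:8]/[CH:6]=[CH:7]/Oc1ccccc1`. The 3-pyridyl member: `O=[C:1]1[CH:8]=[CH:6][C@H:7]1c1cccnc1>>O=[C:1]=[CH:8]/[CH:6]=[CH:7]/c1cccnc1`. Each of the two reactions drawn here, read from left to right, is an electrocyclic ring opening of a cyclobutenone to a vinylketene.

One change separates the two structures: the group on C7. The phenoxy member carries an oxygen there, and that oxygen links C7 to a benzene ring. The 3-pyridyl member carries a six-membered ring with one nitrogen in it, bonded to C7 through a ring carbon; one further ring carbon stands between that carbon and the nitrogen. The rest of the two reactants is identical. Each has a four-membered ring of C1, C8, C6 and C7: C1 is the carbonyl carbon, C8 and C6 are the two alkene carbons, and C7 carries one hydrogen and the group. In both reactions one bond breaks, C1-C7, and the ring opens. C1-C8 rises to a double bond, C6-C7 rises to a double bond, and C8-C6 drops to a single bond. The changed group sits directly on C7, an atom that loses a bond, and stays attached to it. Each product is an open chain: C1, with its oxygen, and C8 make up the ketene unit, C8 is bonded to C6, and C7 carries the group at the chain end.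

Both members' barriers are counted from the reactant at its lowest located minimum; at 1.0 kcal/mol or less a gap counts as too close to call; all barriers here are electronic energies from one level, B3LYP-D3(BJ)/def2-SVP; the energies in both media rest on the geometries optimised in the gas phase. The barriers in the gas phase are 21.8 kcal/mol for the phenoxy member and 18.7 kcal/mol for the 3-pyridyl member: the two lie 3.1 kcal/mol apart, and the 3-pyridyl member has the lower barrier. For the phenoxy member the barrier in a conductor-like polarizable continuum model of toluene is 22.4 kcal/mol, for the 3-pyridyl member it is 19.4 kcal/mol: the two lie 3.0 kcal/mol apart, and the 3-pyridyl member has the lower barrier. The phenoxy member's barrier moves by +0.6 kcal/mol from the gas phase to the conductor-like model of toluene, the 3-pyridyl member's by +0.7 kcal/mol: the gap (the 3-pyridyl member's barrier less the phenoxy member's) goes from -3.1 kcal/mol to -3.0 kcal/mol and so moves by 0.1 kcal/mol. With 350 pairs of 307 reactions of this class counted, by size, the median move is 0.8 kcal/mol for a barrier and 0.2 kcal/mol for a gap, and eight gaps of ten move by 0.4 kcal/mol or less; 237 of the pairs have a gap that is called in the gas phase: in the conductor-like model of toluene the order is kept in 224 of these, turned round in none and too close to call in 13; this pair is one of those counted. Turning to a further pair of the class, the gap in the conductor-like model of toluene is estimated as the gap in the gas phase, plus or minus 0.4 kcal/mol in eight cases of ten; a single barrier is another matter: its median move, 0.8 kcal/mol, is at least twice the gap's, 0.2 kcal/mol; what is counted is how the change of medium carries through a pair, not the error of the continuum model. With 0.1 kcal/mol, the move of this pair's gap lies within the 0.4 kcal/mol that eight of ten keep; the pair's order holds: the 3-pyridyl member has the lower barrier in the gas phase and in the conductor-like model of toluene.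

How often such an estimate holds was counted on some computed cases of the class; for further cases it may hold less often.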